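A: Start with what is drawn. The reactant `C[c:8]1o[cH:4][cH:2][c:6]1N` is a five-membered ring with one oxygen. C8 sits next to that oxygen and carries a methyl group. C4 sits on the other side of the oxygen and carries a hydrogen. C6 bears the amino group, and C2 is the remaining ring carbon, between C4 and C6.

B: And the product?

A: The product is `C[C:8]12O[CH:4]1[CH:2]=[C:6]2N`. C8-C4 forms across the ring. That gives a three-membered ring of C8, the oxygen and C4, sharing an edge with a four-membered ring of C8, C4, C2 and C6.

B: What happens to the drawn double bonds?

A: C6-C2 rises to a double bond, while C8-C6 and C4-C2 drop to single bonds. Nothing leaves and nothing arrives.

B: What would one expect from the structures alone?

A: The forecaster reasoned that the reactant would give up all of its ring delocalization. It reasoned that the two small fused rings would make the product costly. The forecaster argued that the closure would be forced into the electronically disfavoured sense of rotation, so it expected a further penalty at the transition state. The methyl and amino groups were expected to change little. On those arguments it guessed a very costly barrier.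

B: And the position of the transition state?

A: The forecaster reasoned that the product should lie far uphill, so it expected a late transition state. With one new bond and no resting place, the path should run in one stage.

B: Then conventions, and walk the path.

A: For the energies, unless something else is named, an energy here is an electronic energy at B3LYP-D3(BJ)/def2-SVP in the gas phase, and a barrier is counted from the minimum at the reactant end of the path. For the bonding, by bond order is meant the Wiberg bond order in the IAO basis.

B: Where does the top of the path lie?

A: In the calculation the transition state comes at 20% of the stretch of the path in which the bonds change.

B: How does the new bond stand close to that place?

A: Look at the C8 to C4 contact: 23% into the stretch of the path in which the bonds change, the electronic energy at B3LYP-D3(BJ)/def2-SVP in the gas phase stands at 100.7 kcal/mol above the minimum at the reactant end of the path; C8-C4 is 1.79 Å long (bond order 0.43).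

B: On the position, then?

A: The blind forecast that the transition state would be late does not hold: judged by how far the bond changes have come, the transition state is early.

B: How high is the climb?

A: The calculation gives a barrier of 100.7 kcal/mol in electronic energy above the minimum at the reactant end of the path at B3LYP-D3(BJ)/def2-SVP in the gas phase. A second level on the same geometry gives a barrier of 96.6 kcal/mol in electronic energy above the minimum at the reactant end of the path at ωB97M-V/def2-TZVP//B3LYP-D3(BJ)/def2-SVP in the gas phase.

B: And the guess?

A: On the height, the blind forecast of 72.0 kcal/mol for the barrier in electronic energy above the minimum at the reactant end of the path at B3LYP-D3(BJ)/def2-SVP in the gas phase came out 28.7 kcal/mol too low.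

B: Now the product end. What is there to see in the three-membered ring?

A: The same contact again: 95% into the stretch of the path in which the bonds change, the electronic energy at B3LYP-D3(BJ)/def2-SVP in the gas phase stands at 83.1 kcal/mol above the minimum at the reactant end of the path; C8-C4 is 1.50 Å long (bond order 0.91).

B: Is there any pause between those places?

A: On the shape of the path, the blind forecast that the path would run in one stage holds: the path has a single stage.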